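In `Fc1ccc([C:1]#[N+:4][O-:2])cc1.CS[C:8]#[C:3]C>>CS[c:8]1[c:1](-c2ccc(F)cc2)[n:4][o:2][c:3]1C`, a para-fluorophenyl ring is bonded to C1 of the left-hand reactant, a methylthio group to C8 of the right-hand reactant, and a methyl group to C3. As drawn, from left to right, this step is a 1,3-dipolar cycloaddition of a nitrile oxide to an alkyne. The nitrile oxide `Fc1ccc([C:1]#[N+:4][O-:2])cc1` presents a chain of three labelled atoms: C1 is joined to N4 by a triple bond, and N4, with a formal positive charge, is joined by a single bond to O2, which has a formal negative charge. The alkyne `CS[C:8]#[C:3]C` has its triple bond between C8 and C3. The two ends of this triple bond carry different groups, and the drawing pairs them in one orientation: the sulfur-bearing C8 meets C1, and the methyl-bearing C3 meets O2. Two new bonds form, C1-C8 and O2-C3, and they close a ring of five atoms. The nitrile oxide supplies three of these ring atoms and the alkyne supplies two. The product `CS[c:8]1[c:1](-c2ccc(F)cc2)[n:4][o:2][c:3]1C` is an isoxazole with no formal charge on N4 or O2. O2, a terminal atom in the nitrile oxide, is a ring atom bonded to N4 and C3 in the product. In a Kekulé drawing of the ring, C1-N4 and C8-C3, both triple bonds on the left-hand side, are double bonds. No bond between labelled atoms is gone from the drawing of the product. The geometries come from B3LYP-D3(BJ)/def2-SVP and stay the same at both levels; a reaction energy is the difference between the separate, relaxed molecules of the two sides; the energies are electronic, in the gas phase. For this step the calculation gives a reaction energy of -78.9 kcal/mol at M06-2X/def2-TZVP and of -85.0 kcal/mol at ωB97M-V/def2-TZVP; the shift is -6.1 kcal/mol. Among the 231 steps counted for this class, the median shift is -4.8 kcal/mol, with eight of ten between -5.4 kcal/mol and -3.9 kcal/mol; this step is among those counted and lies under that span. For a further step in this class, the class's rule gives its reaction energy at ωB97M-V/def2-TZVP as the one at M06-2X/def2-TZVP less 4.8 kcal/mol, usually to within 0.9 kcal/mol (how far the span above reaches from its median); what the margin covers is the shift's spread among the counted steps, not the error of either level. Worked on this step, -78.9 kcal/mol less 4.8 kcal/mol makes -83.7 kcal/mol; the calculation at ωB97M-V/def2-TZVP has -85.0 kcal/mol, a gap of 1.3 kcal/mol, outside the margin.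

How often such an estimate holds was counted on some computed cases of the class; for further cases it may hold less often.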